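In the reactant `CC(C)(C)/[C:7]([C:1](C)=[O:8])=[C:6](\C)[CH3:3]`, a tert-butyl group sits on C7, and C7 is bonded to both C1 and C6. C1 is the carbonyl carbon: it carries a methyl group and the oxygen O8. C6, the other carbon of the C6-C7 double bond, carries two methyl groups, and one of them is C3, the carbon that holds H3. The step as drawn is `CC(C)(C)/[C:7]([C:1](C)=[O:8])=[C:6](\C)[CH3:3]>>CC(C)(C)/[C:7](=[C:1](\C)[OH:8])[C:6](C)=[CH2:3]`.

The step drawn here, read from left to right, is a [1,5] sigmatropic shift of hydrogen from a methyl group, cis to the carbonyl group, to the oxygen of an enone or enal, giving a dienol.

The drawn structures already fix the bookkeeping. H3 leaves C3 and arrives on O8, so H3-O8 forms and H3-C3 breaks. Along the carbon chain, C3-C6 rises to a double bond and C7-C1 rises to a double bond, while C6-C7 drops to a single bond and C1-O8 drops to a single bond. The tert-butyl group stays on C7, and the product carries a hydroxyl group on C1 and a methylene end on C6.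

The saddle point and the minima on both sides were optimised at B3LYP-D3(BJ)/def2-SVP, and every other level discussed here is a single point on those geometries. Two questions are open. How high is the barrier to this transfer of hydrogen at each level, and what does the reaction energy come to?

The level is B3LYP-D3(BJ)/def2-SVP in the gas phase and the energies are given in electronic energy, unless something else is named; a barrier is counted from the reactant at its lowest located minimum. For the level of the geometry itself, the calculation finds a 28.9 kcal/mol barrier in electronic energy above the reactant at its lowest located minimum at B3LYP-D3(BJ)/def2-SVP in the gas phase. Beside it stands a reaction energy in electronic energy between the reactant and the product, each at its lowest located minimum at B3LYP-D3(BJ)/def2-SVP in the gas phase that comes to 9.2 kcal/mol.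

A change of basis set alone comes next. This single point yields a 31.1 kcal/mol barrier in electronic energy above the reactant at its lowest located minimum at B3LYP-D3(BJ)/def2-TZVP//B3LYP-D3(BJ)/def2-SVP in the gas phase, and its companion is a reaction energy in electronic energy between the reactant and the product, each at its lowest located minimum at B3LYP-D3(BJ)/def2-TZVP//B3LYP-D3(BJ)/def2-SVP in the gas phase that comes to 9.2 kcal/mol. Stated as a shift, going from B3LYP-D3(BJ)/def2-SVP to B3LYP-D3(BJ)/def2-TZVP//B3LYP-D3(BJ)/def2-SVP, in electronic energy in the gas phase, raises the barrier, counted from the reactant at its lowest located minimum, by 2.2 kcal/mol.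

The third level uses another basis set and carries no dispersion term in its name. Its single point returns a 32.5 kcal/mol barrier in electronic energy above the reactant at its lowest located minimum at B3LYP/6-31G(d)//B3LYP-D3(BJ)/def2-SVP in the gas phase, alongside a reaction energy in electronic energy between the reactant and the product, each at its lowest located minimum at B3LYP/6-31G(d)//B3LYP-D3(BJ)/def2-SVP in the gas phase that comes to 13.3 kcal/mol. As a shift, going from B3LYP-D3(BJ)/def2-SVP to B3LYP/6-31G(d)//B3LYP-D3(BJ)/def2-SVP, in electronic energy in the gas phase, raises the barrier, counted from the reactant at its lowest located minimum, by 3.6 kcal/mol.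

The fourth level replaces the functional as well. On the same structures, the computed values are a 33.5 kcal/mol barrier in electronic energy above the reactant at its lowest located minimum at ωB97X-D/def2-TZVP//B3LYP-D3(BJ)/def2-SVP in the gas phase and a reaction energy in electronic energy between the reactant and the product, each at its lowest located minimum at ωB97X-D/def2-TZVP//B3LYP-D3(BJ)/def2-SVP in the gas phase that comes to 9.9 kcal/mol. For this last single point, going from B3LYP-D3(BJ)/def2-SVP to ωB97X-D/def2-TZVP//B3LYP-D3(BJ)/def2-SVP, in electronic energy in the gas phase, raises the barrier, counted from the reactant at its lowest located minimum, by 4.6 kcal/mol.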